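The forecaster could see the two drawn structures, the list of bonds that change and the kind of calculation asked for; no computed number was available to it. The reactant is `CC(C)(N)[N+:4](C)([O-:5])[CH2:7]C`, in which N4 bears a formal positive charge and four substituents: O5 with its formal negative charge, a methyl group, the ethyl group attached through C7, and a quaternary carbon that carries two methyl groups and an amino group. The product is `CC(C)(N)[N:4](C)[O:5][CH2:7]C`, in which both formal charges are gone and the ethyl group is attached to oxygen. Between the two pictures C7-N4 breaks and C7-O5 forms. N4 and O5 are bonded to each other on both sides, so the reacting atoms make a ring of three at the saddle point.

The forecaster reasoned that C7 is a primary, saturated carbon with no conjugating group beside it. It reasoned that a loosened carbon fragment would therefore find no stabilisation, and that a tight bridged arrangement of the three atoms should be the sensible picture. The forecaster thought that the substituents on N4 should not add much to the barrier. It also thought that the amino group on the quaternary carbon could ease the loss of positive charge on N4 slightly. The forecaster judged that a shift of a primary carbon between two heteroatoms should nevertheless be intrinsically costly, and its guess for the barrier was made on that reasoning. For the geometry, the forecaster argued that C7 would bridge two atoms that are themselves directly bonded. It expected both partial bonds to C7 to be stretched and roughly balanced, and it guessed that C7-N4 would be somewhat the more stretched of the pair. The forecaster concluded that the transition state should be central.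

Geometry comes before energy. The calculation gives C7-O5 at 1.93 Å and C7-N4 at 1.91 Å at the transition state. For what follows on the bonding, by bond order is meant the Wiberg bond order in the IAO basis, by charge the IAO charge, at B3LYP-D3(BJ)/def2-SVP on the data set's geometries. On these terms the calculation gives a C7-O5 bond order of 0.41 at the transition state and a C7-N4 bond order of 0.42. On how far each has come: C7-O5 has made 39% of its change in bond order, and C7-N4 has made 55% of its change in bond order. In the mean, the two forming and breaking bonds have made 47% of their change in bond order on average, and the calculation assigns a synchronicity of 0.83 at the transition state. The charge distribution in the three-membered ring shows a charge of 0.00 e on N4 at the transition state, a charge of 0.00 e on C7 and a charge of -0.60 e on O5.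

The next question is how high the saddle point stands. As to convention, what follows is electronic energy at B3LYP-D3/TZVP in the gas phase wherever nothing else is named, with each barrier counted from the reactant as the data set optimised it on its own. The energies are the RGD1 data set's own, at B3LYP-D3/TZVP; the set assigned the saddle point to this reaction with a trained classifier and reports no path followed from it at a DFT level; bond orders and charges are ours, at B3LYP-D3(BJ)/def2-SVP on the data set's geometries. For the forward direction the calculation gives a 58.1 kcal/mol barrier in electronic energy at B3LYP-D3/TZVP in the gas phase (above the reactant as the data set optimised it on its own). Between the two sides it gives a reaction energy of -13.0 kcal/mol in electronic energy at B3LYP-D3/TZVP in the gas phase (between the molecules of the two sides, each as the data set optimised it on its own). For the back reaction it gives a 71.2 kcal/mol reverse barrier in electronic energy at B3LYP-D3/TZVP in the gas phase (above the product as the data set optimised it on its own).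

The verdicts can now be taken item by item. On the forming bond, the blind forecast of 1.95 Å for C7-O5 at the transition state came out 0.02 Å too long, which counts as a hit. On the breaking bond, the forecast of 2.05 Å for C7-N4 came out 0.14 Å too long, which counts as a hit. On the character of the saddle point, the blind forecast that the transition state would be central holds: this is a central transition state. On the energy, the blind forecast of 38.0 kcal/mol for the barrier in electronic energy at B3LYP-D3/TZVP in the gas phase (above the reactant as the data set optimised it on its own) came out 20.1 kcal/mol too low.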